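Note to self, this step: `C1[NH+:7](CCC1)[C@](OCC(F)(F)F)([O-:6])C1=NN(c2ccc(S(=O)(C)=O)cc2)[C@@H](c2occc2)C1.[c:5]1(=[O:8])cccc[nH:2]1>>c1c(S(=O)(=O)C)ccc(N2[C@H](CC(=N2)[C@@](OCC(F)(F)F)([OH:6])[N:7]2CCCC2)c2ccco2)c1.[n:2]1cccc[c:5]1[OH:8]`

To the forecaster, the pyridone looked like a bifunctional shuttle on the charged substrate: N2 should hand H2 to O6, and O8 should take H7 from N7. In kind, the step is a proton relay by way of 2-pyridone which converts a zwitterionic tetrahedral adduct into the neutral one.

Reading the drawing: the substrate has a tetrahedral carbon bearing O6, the trifluoroethoxy group and N7. N7 belongs to a pyrrolidine ring, and it carries H7 and a formal plus charge. O6 carries a formal minus charge. The pyridone is a six-membered ring. In it, N2 bears H2, and C5 bears O8 as a carbonyl oxygen. In the products, O6 bears the former H2 and O8 bears the former H7, and N7 and N2 have lost their hydrogens. So O6-H2 and H7-O8 form, while N7-H7 and N2-H2 break.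

The forecaster reasoned that charges separated on adjacent centres would be very poorly stabilised. It expected short contacts from H2 to O6 and from H7 to O8 in the reactants, and little heavy-atom reorganisation should be needed. The forecaster argued that the trifluoroethoxy group and the ammonium centre would temper the basicity of O6 somewhat, but that O6 would remain the strongest base present. It judged that the zwitterion would be a genuine but shallow minimum.

For the geometry, the forecaster pictured the alkoxide pulling first, so H2 should sit largely on O6 in the transition structure. Developing pyridonate character should then make O8 basic enough to draw H7 from N7. The forecaster expected H7 to be in flight at the transition state, behind H2 in its transfer and nearer the centre between N7 and O8.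

Now the calculation. The measure is gas-phase electronic energy, from the reactant-side minimum, save where noted; at the start of the path the molecules form one complex. The neural network potential OrbMol v2 produced both energies and geometries.

The step comes with a 5.9 kcal/mol barrier, and the blind guess of 3.0 kcal/mol for the barrier came out 2.9 kcal/mol too low. The path was followed from a single starting conformer.

Next, the bonds, picture by picture. The reactant shows N7-H7 of length 1.05 Å at the reactant end and N2-H2 at 1.05 Å at the path's reactant end. The product has O6-H2 measuring 1.00 Å at the end of the path and H7-O8 at 1.00 Å at the product end of the path. For the two bonds that break, N7-H7 at the saddle point, 1.12 Å, is shorter than N2-H2, 1.37 Å.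

One convention for these notes: the bond orders are of Wiberg's kind, from GFN2-xTB. The saddle point carries N7-H7 with a bond order of 0.66 at the transition state and N2-H2 with a bond order of 0.35. The two bonds that form appear there as O6-H2 with a bond order of 0.52 and H7-O8 with a bond order of 0.23. On the pyridone ring, the same structure has O8-C5 with a bond order of 1.38.

Turning to the bond at O6, the optimised saddle point shows an O6-H2 separation of 1.14 Å at the saddle point, and the guess of 1.15 Å for O6-H2 was 0.01 Å too long.

Over at O8, the computed structure gives an H7-O8 separation of 1.44 Å in the transition structure, and the forecast of 1.35 Å for H7-O8 ended up 0.09 Å too short. The potential aims to copy ωB97M-V with def2-TZVPD. To agree with DFT on steps of this kind, the energy of the saddle point was lowered by three tenths of a kcal/mol.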